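The cyclopropyl member of this pair is drawn as `C/[N:2]=[N+:8](\C)[N-:7]C1CC1.FC[C:9]#[CH:1]>>C[N:2]1[N:8](C)[N:7](C2CC2)[C:9](CF)=[CH:1]1`. Three nitrogens stand in a chain. N2 and N8 each carry a methyl group, N8 has the formal positive charge, and N7 has the formal negative charge and the cyclopropyl group. The alkyne has a fluoromethyl group on C9 and a hydrogen on C1.

Which group is changed, and where does it sit? The trifluoroacetyl member starts from `C/[N:2]=[N+:8](\C)[N-:7]C(=O)C(F)(F)F` and the same alkyne. The group on N7 is the one difference. N2-C1 and N7-C9 are the two new bonds, and the reacting atoms form a ring of five atoms at the transition state. The changed group thus stands directly on an atom that gains a bond.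

What should this change do? The forecaster reasoned that the cyclopropyl group would do little to the dipole and would leave the negative charge on N7. It reasoned that the carbonyl of the trifluoroacetyl group would pull the lone pair of N7 into delocalization, which would make N7 a poorer nucleophile. It expected part of that conjugation to be given up as N7 bonds to C9. The forecaster concluded that the cyclopropyl member should have the lower barrier, and it guessed a figure for the gap. Unless something else is named, an energy here is an electronic energy at ωB97M-V/def2-TZVP on geometries from B3LYP-D3(BJ)/def2-SVP in the gas phase, and a barrier is counted from the separated molecules. On the order of the two barriers, the blind forecast that the cyclopropyl member would have the lower barrier does not hold: the barrier in electronic energy above the separated molecules at ωB97M-V/def2-TZVP//B3LYP-D3(BJ)/def2-SVP in the gas phase for the trifluoroacetyl member, 10.7 kcal/mol, is lower than that for the cyclopropyl member, 12.4 kcal/mol. In the calculation, the barrier in electronic energy above the separated molecules at ωB97M-V/def2-TZVP//B3LYP-D3(BJ)/def2-SVP in the gas phase of the cyclopropyl member lies 1.7 kcal/mol above that of the trifluoroacetyl member. The blind forecast of 5.0 kcal/mol for the gap by which the cyclopropyl member would lie below the other, both barriers taken in electronic energy above the separated molecules at ωB97M-V/def2-TZVP//B3LYP-D3(BJ)/def2-SVP in the gas phase, came out 6.7 kcal/mol too large. Beside these stands a second pair of barriers: the barrier in electronic energy above the separated molecules at B3LYP-D3(BJ)/def2-SVP in the gas phase for the trifluoroacetyl member, 4.2 kcal/mol, is lower than that for the cyclopropyl member, 8.1 kcal/mol.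

Where does each step end? Each closes a ring of five atoms, `CN1C=C(CF)N(C2CC2)N1C` in the cyclopropyl member and `CN1C=C(CF)N(C(=O)C(F)(F)F)N1C` in the trifluoroacetyl member. Between these two, the reaction energy in electronic energy between the separate, relaxed molecules of the two sides at ωB97M-V/def2-TZVP//B3LYP-D3(BJ)/def2-SVP in the gas phase for the trifluoroacetyl member, -63.7 kcal/mol, is lower than that for the cyclopropyl member, -58.0 kcal/mol.

What do the two transition states look like? The charges are IAO charges and the bond orders are of Wiberg's kind, in the IAO basis, at B3LYP-D3(BJ)/def2-SVP. Begin at N7, the atom that carries the group, and at the two forming bonds. The two members are about the same in the mean share of their change in bond order that the two forming bonds have made, the charge on N7, the charge on C1 and the synchronicity, all at the transition state. The transition state is early in both members.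

Two atoms remain: N2 and C9. On N2, at the end of the other forming bond, the charge on N2 at the transition state of the trifluoroacetyl member, -0.18 e, is more positive than that at the transition state of the cyclopropyl member, -0.23 e. On C9, the alkyne carbon that meets N7, the charge on C9 at the transition state of the trifluoroacetyl member, -0.02 e, is more positive than that at the transition state of the cyclopropyl member, -0.08 e.

Does the charge on C9 at the transition state go along with the barrier?

In this pair the lower barrier in electronic energy above the separated molecules at ωB97M-V/def2-TZVP//B3LYP-D3(BJ)/def2-SVP in the gas phase goes with the less negative charge on C9 at the transition state.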